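Look at the reaction as drawn: `COc1ccc([CH:5]=[N+:7]=[N-:6])cc1.C[C:4]#[C:8]Br>>COc1ccc([C@H:5]2[N:7]=[N:6][C:4](C)=[C:8]2Br)cc1`. What sits on the reacting atoms? C5 carries one hydrogen and the para-methoxyphenyl ring, and it is bonded to N7, which is bonded in turn to the terminal N6. On the other partner, C8 carries the bromine and C4 carries the methyl group. As drawn, from left to right, this step is a 1,3-dipolar cycloaddition of a diazo compound to an alkyne. Which bonds must change? Two new bonds form, C5-C8 and N6-C4. C5-N7 drops to a single bond and C8-C4 drops to a double bond, and the product holds a five-membered ring.

What would you predict from these structures alone? The forecaster reasoned that the para-methoxyphenyl group would make the diazo compound more nucleophilic. It thought that the same ring would partly lose its conjugation with the diazo carbon and that this would cost energy. The forecaster judged the alkyne unactivated apart from its halogen. It concluded that the barrier should lie somewhat above that of bare diazomethane with a simple alkyne. The forecaster argued that the reaction energy should be strongly negative, with two pi bonds traded for two new sigma bonds. It reasoned that the lost aryl conjugation would count against this.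

Now you need a convention for the numbers. Unless something else is named, an energy here is an electronic energy at ωB97M-V/def2-TZVP on geometries from B3LYP-D3(BJ)/def2-SVP in the gas phase, and a barrier is counted from the separated molecules. How high is the barrier, then? The calculation finds a 15.0 kcal/mol barrier in electronic energy above the separated molecules at ωB97M-V/def2-TZVP//B3LYP-D3(BJ)/def2-SVP in the gas phase. As for the climb, the blind forecast of 17.0 kcal/mol for the barrier in electronic energy above the separated molecules at ωB97M-V/def2-TZVP//B3LYP-D3(BJ)/def2-SVP in the gas phase came out 2.0 kcal/mol too high, which counts as a hit.

Now hold the geometries still and change only the level of theory. On the geometries optimised at B3LYP-D3(BJ)/def2-SVP, the saddle point's and those of the minima on both sides, the barrier in electronic energy above the separated molecules in the gas phase comes to 11.3 kcal/mol at B3LYP-D3(BJ)/def2-SVP, 13.1 kcal/mol at PBE0-D3(BJ)/def2-TZVP, 15.4 kcal/mol at ωB97X-D/def2-SVP and 15.0 kcal/mol at ωB97M-V/def2-TZVP. How far does each shift go from the geometry's own level? For one pairing, in electronic energy in the gas phase, the change from B3LYP-D3(BJ)/def2-SVP to PBE0-D3(BJ)/def2-TZVP//B3LYP-D3(BJ)/def2-SVP raises the barrier, counted from the separated molecules, by 1.8 kcal/mol. For the other, in electronic energy in the gas phase, the change from B3LYP-D3(BJ)/def2-SVP to ωB97X-D/def2-SVP//B3LYP-D3(BJ)/def2-SVP raises the barrier, counted from the separated molecules, by 4.1 kcal/mol.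

Where does the step lead? The step reaches a reaction energy of -54.9 kcal/mol in electronic energy between the minima at the two ends of the path at ωB97M-V/def2-TZVP//B3LYP-D3(BJ)/def2-SVP in the gas phase. The path also has a reaction energy of -48.4 kcal/mol in electronic energy between the minima at the two ends of the path at B3LYP-D3(BJ)/def2-SVP in the gas phase. The calculation gives a reaction energy of -59.2 kcal/mol in electronic energy between the separate, relaxed molecules of the two sides at ωB97M-V/def2-TZVP//B3LYP-D3(BJ)/def2-SVP in the gas phase. The blind forecast of -38.0 kcal/mol for the reaction energy in electronic energy between the separate, relaxed molecules of the two sides at ωB97M-V/def2-TZVP//B3LYP-D3(BJ)/def2-SVP in the gas phase came out 21.2 kcal/mol too high.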